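How high is the barrier of the following step, and where does the step finish in energy? The reaction as drawn is `O=C(c1ccccc1)N(c1[c:9]c(ccc1OC)C1C[C@H](O)C(=O)C=1c1cc(OC)c(OC)c(c1)OC)C[CH:7]=[CH2:5]>>[CH2:5][C@H:7]1CN(c2c(OC)ccc([c:9]12)C1=C(c2cc(c(c(c2)OC)OC)OC)C([C@H](C1)O)=O)C(=O)c1ccccc1`. This is a five-membered ring closure by an aryl radical on an allyl group. Which groups surround the reacting atoms? C9 is a ring carbon that bears no hydrogen in the drawing, and it is the radical centre. One ring neighbour of C9 carries the cyclopentenone ring, which also bears a hydroxy group and a trimethoxyphenyl group. The other ring neighbour carries the nitrogen, and that nitrogen holds a benzoyl group and the allyl chain. In this chain a methylene group is joined to C7, and C7 is doubly bonded to the terminal carbon C5.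

Which bonds have to change? C7-C9 forms. C5-C7 becomes a single bond, and the drawn product has its radical centre on the terminal methylene carbon C5.

How long is the alkene bond in the reactant? The calculation finds C5-C7 of length 1.32 Å at the start of the path. And how far apart are the two carbons that join? The computed geometry has a C7-C9 separation of 2.32 Å at the saddle, beside C5-C7 measuring 1.35 Å at the saddle point. Both are single bonds as drawn on the right, with a C7-C9 distance of 1.53 Å in the path's last minimum and C5-C7 measuring 1.49 Å in the path's last minimum.

What does this geometry cost in energy? Both energies and geometries rest on a neural network potential, OrbMol v2. In what follows, gas-phase electronic energy is meant, measured from the minimum at the start of the path. This closure has a barrier of 5.3 kcal/mol. Its overall balance is a reaction energy of -30.3 kcal/mol, from one end of the path to the other. The path was followed from one initial conformer. The potential approximates ωB97M-V/def2-TZVPD.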